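Notes to self, on this step: `CC(C)(C)[C:3]1=[CH:10][C@:8]2(F)[C:2](=O)[O:7][C@H:4]1[CH:6]=[CH:1]2>>O=[C:2]=[O:7].CC(C)(C)[c:3]1[cH:4][cH:6][cH:1][c:8](F)[cH:10]1`.

The forecaster reasoned that the bridge would leave as carbon dioxide and that the ring it spans would collapse into a benzene ring.

As drawn, from left to right, this step is a retro-Diels-Alder loss of carbon dioxide from the bicyclic adduct of a 2-pyrone and an alkyne.

Reading the drawing first. The reactant has a six-membered carbon ring spanned by a two-atom bridge. Going round that ring one meets C3, C10, C8, C1, C6 and C4. C4 and C8 are the bridgeheads. The bridge is C2, which carries the carbonyl oxygen and is bonded to C8, plus O7, which is bonded to C4. C10-C3 and C1-C6 are drawn double. Fluorine sits on C8 and the tert-butyl group on C3. The bonds that break are C8-C2 and C4-O7.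

Back to the forecast. The forecaster reasoned that the driving force would be very large because a benzene ring would appear and a very stable triatomic molecule would leave. The forecaster concluded that the transition state should be early, lying before the midpoint of the bond-breaking coordinate. Both bridge bonds should be stretched well beyond normal at the saddle point and stop short of full separation. The forecaster judged C4-O7 to be the weaker bridge bond, with C4 allylic and O7 able to carry charge. The forecaster argued that the fluorine on C8 would withdraw electron density. That bridgehead should then take on trigonal character reluctantly. These two arguments would give each bond its own stretch at the saddle point. For the height of the climb, the forecaster reasoned that the cost would lie mostly in partly breaking two sigma bonds before the new ring could pay anything back. The forecaster thought that the cyclic arrangement of electrons in the developing ring would temper that cost.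

Now the calculation, geometry to begin with. The optimised reactant has C8-C2 measuring 1.56 Å at the reactant end of the path and C4-O7 measuring 1.47 Å. The saddle point carries a single imaginary frequency of 610i cm-1. The path runs in one stage. In the motion across that saddle point, of the stretching of the two breaking bonds in the imaginary mode, C8-C2 makes up 48%.

At the saddle point itself the calculation has C8-C2 measuring 1.77 Å at the transition state. The forecast of 2.25 Å for C8-C2 came out 0.48 Å too long.

The other bridge bond comes next, with C4-O7 measuring 1.91 Å. The forecast of 2.05 Å for C4-O7 came out 0.14 Å too long, which counts as a hit.

Bonding next, and for these notes the charges are IAO charges and the bond orders are of Wiberg's kind, in the IAO basis, at B3LYP-D3(BJ)/def2-SVP. The two ring bonds drawn double in the reactant show a bond order of 1.71 for C1-C6 at the transition state and a bond order of 1.69 for C10-C3. Around C8 the ring has a bond order of 1.09 for C8-C1 and a bond order of 1.07 for C8-C10. Around C4 it has a bond order of 1.17 for C6-C4 and a bond order of 1.13 for C4-C3. The departing bridge has a bond order of 1.39 for O7-C2.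

Then the two bonds that break. The bond order of C8-C2 at the transition state, 0.61, is larger than that of C4-O7, 0.46. C8-C2 has covered 30% of the way to its product bond order at the transition state, and C4-O7 has covered 48% of the way to its product bond order. The two breaking bonds have made 39% of their change in bond order on average. As to where the saddle point stands on the path, the blind forecast that the transition state would be early holds: the transition state is early.

Energies last. The level is ωB97M-V/def2-TZVP//B3LYP-D3(BJ)/def2-SVP in the gas phase and the energies are given in electronic energy, unless something else is named; a barrier is counted from the minimum at the reactant end of the path. End to end, the path comes to a reaction energy of -47.7 kcal/mol in electronic energy between the minima at the two ends of the path at ωB97M-V/def2-TZVP//B3LYP-D3(BJ)/def2-SVP in the gas phase.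

For the climb, with the saddle point and the minima on both sides kept as optimised at B3LYP-D3(BJ)/def2-SVP, the barrier in electronic energy above the minimum at the reactant end of the path in the gas phase comes to 14.2 kcal/mol at B3LYP-D3(BJ)/def2-SVP, 19.6 kcal/mol at M06-2X/def2-TZVP, 17.9 kcal/mol at ωB97X-D/6-311+G(d,p), 18.1 kcal/mol at ωB97X-D/def2-TZVP and 19.3 kcal/mol at ωB97M-V/def2-TZVP. The blind forecast of 27.0 kcal/mol for the barrier in electronic energy above the minimum at the reactant end of the path at ωB97M-V/def2-TZVP//B3LYP-D3(BJ)/def2-SVP in the gas phase came out 7.7 kcal/mol too high.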